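A forecaster was handed the structures, the bonds that change, the level and the medium, and no number from the calculation. The drawing to start from is this: `F/[CH:7]=[CH:4]/[CH:6]=[CH2:1].Clc1ccccc1[CH:8]=[O:5]>>F[C@@H:7]1[CH:4]=[CH:6][CH2:1][O:5][C@H:8]1c1ccccc1Cl`. The step drawn here, read from left to right, is a hetero-Diels-Alder reaction of a diene with a heterodienophile. Partner A is `[CH2:1]=[CH:6]/[CH:4]=[CH:7]/F`, which bears C1, C4, C6 and C7, and partner B is `[O:5]=[CH:8]c1ccccc1Cl`, which bears O5 and C8.

Read it atom by atom. The chain of partner A runs C7, C4, C6, C1, with the fluorine on C7 and C1 as the unsubstituted methylene end. Partner B has its carbonyl carbon C8 joined to a benzene ring that carries a chlorine next to the point of attachment, and O5 is the carbonyl oxygen. Two bonds form: C7-C8 joins carbon to carbon, and C1-O5 joins carbon to oxygen. That closes a six-membered ring with one oxygen in it. In the product C4-C6 rises to a double bond, C7-C4 and C6-C1 drop to single bonds, and C8-O5 drops to a single bond. The fluorine stays on C7 and the chlorophenyl ring stays on C8.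

The forecaster reasoned that neither partner was strongly activated. It thought that fluorine on C7 would raise the reactivity of partner A only slightly. It expected the ortho chlorine to make C8 a somewhat better target for attack, and it judged that a carbonyl with no Lewis acid would still be a sluggish partner. Partner A should also have to pay to reach the cisoid shape. The forecaster concluded that the barrier would be a hard one. The forecaster pictured C7 attacking C8 as the main event, with that bond well developed at the transition state. It expected C1-O5 to trail because the oxygen would reach the far end of the chain only once charge had moved through partner A. It reasoned that the transition state would sit in the middle of the path overall.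

Now to the calculation. The setting, unless another is named: electronic energy, ωB97M-V/def2-TZVP//B3LYP-D3(BJ)/def2-SVP, the gas phase, with a barrier measured from the separated molecules. The path computed for this step runs through the exo saddle point, though the endo one is lower in energy. The whole step comes out with a reaction energy of -25.3 kcal/mol between the separate, relaxed molecules of the two sides, in electronic energy at ωB97M-V/def2-TZVP//B3LYP-D3(BJ)/def2-SVP in the gas phase. The climb to the saddle point is the next question. One set of structures, the saddle point and the minima on both sides as optimised at B3LYP-D3(BJ)/def2-SVP, gives a barrier in electronic energy above the separated molecules in the gas phase of 21.6 kcal/mol at B3LYP-D3(BJ)/def2-SVP, 25.9 kcal/mol at B3LYP-D3(BJ)/def2-TZVP, 25.7 kcal/mol at M06-2X/6-311+G(d,p), 28.5 kcal/mol at ωB97X-D/6-311+G(d,p) and 27.6 kcal/mol at ωB97M-V/def2-TZVP. The blind forecast of 27.0 kcal/mol for the barrier in electronic energy above the separated molecules at ωB97M-V/def2-TZVP//B3LYP-D3(BJ)/def2-SVP in the gas phase proved 0.6 kcal/mol too low, which counts as a hit.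

Solvent comes next. At B3LYP-D3(BJ)/def2-SVP, in electronic energy, the SMD (solvation model based on density) continuum model of toluene in place of the gas phase moves the barrier, counted from the separated molecules, by 0.4 kcal/mol: the two values count as about the same. The polar solvent gets the same treatment: at B3LYP-D3(BJ)/def2-SVP, in electronic energy, the SMD (solvation model based on density) continuum model of acetonitrile in place of the gas phase moves the barrier, counted from the separated molecules, by 0.1 kcal/mol: the two values count as about the same.

Then there is what each partner pays at the saddle point. The electronic distortion energy of partner A at B3LYP-D3(BJ)/def2-SVP in the gas phase, 28.2 kcal/mol, is larger than that of partner B, 11.4 kcal/mol. Against that cost stands an electronic interaction energy of -17.9 kcal/mol between the two distorted partners at the transition state at B3LYP-D3(BJ)/def2-SVP in the gas phase. On the orbital side, the gap from the HOMO of partner B to the LUMO of partner A at B3LYP-D3(BJ)/def2-SVP, 6.3 eV, is larger than the gap from the HOMO of partner A to the LUMO of partner B at B3LYP-D3(BJ)/def2-SVP, 4.3 eV.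

The saddle point itself carries a single imaginary frequency of 544i cm-1, and along the path the bonds change in one stage. Within that mode, of the stretching of the two forming bonds in the imaginary mode, C7-C8 makes up 50%.

Now the carbon-carbon bond. The product has C7-C8 measuring 1.54 Å at the product end of the path, and the optimised saddle point has C7-C8 measuring 2.13 Å at the transition state. The forecast of 2.05 Å for C7-C8 proved 0.08 Å too short, which counts as a hit.

The carbon-oxygen bond comes next. The path ends with C1-O5 measuring 1.41 Å at the product end of the path, and the saddle point shows C1-O5 measuring 1.92 Å at the transition state. The forecast of 2.30 Å for C1-O5 proved 0.38 Å too long.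

How far have the bonds come at that point? Bond orders are Wiberg bond orders in the IAO basis and charges are IAO charges, at B3LYP-D3(BJ)/def2-SVP. The bond order of C7-C8 at the transition state, 0.40, and that of C1-O5, 0.44, are about the same. Along the old framework of partner A the calculation has a bond order of 1.45 for C4-C6 at the transition state, a bond order of 1.37 for C7-C4 and a bond order of 1.40 for C6-C1. The carbonyl of partner B shows a bond order of 1.39 for C8-O5. C7-C8 has covered 42% of the way to its product bond order, and C1-O5 has covered 45% of the way to its product bond order. The two forming bonds have made 43% of their change in bond order on average. The blind forecast that the transition state would be central holds: the transition state is central.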